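Which bonds have to be made and which broken in `CO[C:1](=[CH2:9])[N-:2][N+:3]#[C:8]c1ccccc1>>CO[C:1]1=[N:2][N:3]=[C:8](c2ccccc2)[CH2:9]1`?

As drawn, from left to right, this step is a 1,5-electrocyclisation of an N-vinyl nitrile imine.

How many bonds are new? One: C8-C9 is the sole bond that forms, and no bond between two atoms is lost outright. Every other change in the drawing is a change of bond order along a chain of atoms that stay joined to one another.

What does that chain look like in the reactant, `[CH2:9]=[C:1]([N-:2][N+:3]#[C:8]c1ccccc1)OC`? It runs through five atoms in the sequence C9, C1, N2, N3, C8, and the atoms at its two ends are the pair that C8-C9 will join. C9 is a methylene end with two hydrogens, doubly bonded to C1. C1 carries a methoxy group through oxygen and is singly bonded to N2. N2 bears a formal negative charge and N3 a formal positive charge. N3 is triply bonded to C8, and C8 carries a phenyl ring.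

Which drawn bonds change their order? C1-C9 drops to a single bond. N2-C1 rises to a double bond. C8-N3 is drawn triple in the reactant and double in the product. N2-N3 is drawn single on both sides.

What is new in the product, `CO[C:1]1=[N:2][N:3]=[C:8](c2ccccc2)[CH2:9]1`? The new bond closes a five-membered ring of three carbons and two nitrogens, and the ring has a methylene carbon, C9, between C1 and C8. The drawing of the product carries no formal charge. The methoxy group and the phenyl ring stand on the same carbons as in the reactant, and no hydrogen has changed its place.

In this class one molecule passes through the saddle point; level, geometries and harmonic frequencies: B3LYP-D3(BJ)/def2-SVP; an ideal gas, 298.15 K, 1 atm; barriers count from the reactant at its lowest located minimum. Added here are the changes in zero-point energy and thermal enthalpy and the entropy term, which is minus the temperature times the change in entropy. In electronic energy 13.4 kcal/mol, in free energy 15.0 kcal/mol: this reaction's correction comes to +1.6 kcal/mol. One molecule keeps its translation and nearly all its rotation: the entropy term alone comes to +2.7 kcal/mol. 99 reactions counted for the class: a median correction of +0.7 kcal/mol, four in five between -0.1 kcal/mol and +1.2 kcal/mol; here it lies over that range. Adding 0.7 kcal/mol to the electronic barrier of each of these reactions gave the one in free energy to within 0.8 kcal/mol in at least four cases in five: the margin to keep. Here: 13.4 kcal/mol plus 0.7 kcal/mol makes 14.1 kcal/mol, against 15.0 kcal/mol computed: 0.9 kcal/mol apart, outside the margin.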